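`C[Si](C)(C)[C:7]1=[CH:9][C@@H:4]2[O:10][C:2](=O)[C@H:11]1[CH:6]=[C:8]2Br`

What happens to the atoms in this step, and what stands on each side of it?

Two bonds have to break, C11-C2 and C4-O10, in the reaction `C[Si](C)(C)[C:7]1=[CH:9][C@@H:4]2[O:10][C:2](=O)[C@H:11]1[CH:6]=[C:8]2Br>>C[Si](C)(C)[c:7]1[cH:9][cH:4][c:8](Br)[cH:6][cH:11]1.O=[C:2]=[O:10]`. As drawn, from left to right, this step is a retro-Diels-Alder loss of carbon dioxide from the bicyclic adduct of a 2-pyrone and an alkyne.

The reactant `C[Si](C)(C)[C:7]1=[CH:9][C@@H:4]2[O:10][C:2](=O)[C@H:11]1[CH:6]=[C:8]2Br` is bicyclic, with C4 and C11 as its bridgeheads. A six-membered carbon ring runs through C7, C9, C4, C8, C6 and C11, with double bonds at C7-C9 and C6-C8. The bridge across that ring is an ester link: O10 is attached to C4, and C2, which carries a carbonyl oxygen, is attached to O10 and to C11. Each bridgehead bears one hydrogen. C11 has as its neighbour C7, the carbon with the trimethylsilyl group, and C4 has as its neighbour C8, the carbon with the bromine. On the product side stand two molecules, and neither holds a bond between atoms that were apart in the reactant. The first, `C[Si](C)(C)[c:7]1[cH:9][cH:4][c:8](Br)[cH:6][cH:11]1`, is a benzene ring with the trimethylsilyl group on C7 and the bromine on C8, opposite each other; its ring bonds include C11-C7, C11-C6, C9-C4 and C4-C8, each drawn single in the reactant. The second, `O=[C:2]=[O:10]`, is carbon dioxide, made of C2, O10 and the carbonyl oxygen, and O10-C2 rises to a double bond.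

Both levels are run on one set of geometries, from B3LYP-D3(BJ)/def2-SVP; a reaction energy is the difference between the separate, relaxed molecules of the two sides; electronic energies in the gas phase are used throughout. This step's reaction energy reads -45.3 kcal/mol at B3LYP-D3(BJ)/def2-SVP and -50.3 kcal/mol at B3LYP-D3(BJ)/def2-TZVP, a shift of -5.0 kcal/mol. For this class (367 counted steps), the same change of level shifts the reaction energy by -5.2 kcal/mol in the median, by -6.1 kcal/mol to -4.8 kcal/mol in eight of ten; among those counted, this step lies inside that span. As to a further step of the class, take 5.2 kcal/mol off its reaction energy at B3LYP-D3(BJ)/def2-SVP to estimate the one at B3LYP-D3(BJ)/def2-TZVP, allowing 0.9 kcal/mol, that span's farthest reach from its median; it is the shift's spread that the margin measures: how near either level comes to the true value is another matter. Applied to this step, the rule turns -45.3 kcal/mol into -50.5 kcal/mol (less 5.2 kcal/mol); at B3LYP-D3(BJ)/def2-TZVP the calculation gives -50.3 kcal/mol; 0.2 kcal/mol apart, inside the margin. On the same geometries the more reliable ωB97M-V/def2-TZVP gives this step a reaction energy of -41.7 kcal/mol.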